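`CC(=O)[C:2](C)=[N+:5]=[N-:9].N#C[C:4]#[CH:8]`

Both diazo compounds carry a methyl group on the diazo carbon C2 and one group beside it: an acetyl group in `CC(=O)[C:2](C)=[N+:5]=[N-:9]`, a phenyl ring in `C[C:2](=[N+:5]=[N-:9])c1ccccc1`. That group is the one change. It sits directly on C2, an atom that takes on a new bond. The partner in both reactions is `[CH:8]#[C:4]C#N`, whose C8 bears hydrogen and whose C4 bears the cyano group.

Which bonds must change? The acetyl member runs `CC(=O)[C:2](C)=[N+:5]=[N-:9].N#C[C:4]#[CH:8]>>CC(=O)[C@@:2]1(C)[N:5]=[N:9][C:4](C#N)=[CH:8]1`. C2-C8 and N9-C4 form, and a ring of five atoms closes. C2-N5 drops to a single bond, and C8-C4 drops to a double bond. The phenyl member changes the same bonds.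

What should the group on C2 do to the barrier? From the structures one would expect the cyano group to make the alkyne strongly electron-poor. The forecaster reasoned that the barrier would depend on how electron-rich the diazo unit is. It reasoned that the acetyl carbonyl would pull electron density out of the diazo unit and leave it less nucleophilic. The phenyl ring was expected to be mildly donating toward the alkyne. The forecaster concluded that the phenyl member would have the lower barrier by a clear margin.

The level is ωB97M-V/def2-TZVP//B3LYP-D3(BJ)/def2-SVP in the gas phase and the energies are given in electronic energy, unless something else is named; a barrier is counted from the separated molecules. The order of the two barriers: the blind forecast that the phenyl member would have the lower barrier holds: the barrier in electronic energy above the separated molecules at ωB97M-V/def2-TZVP//B3LYP-D3(BJ)/def2-SVP in the gas phase for the phenyl member, 9.6 kcal/mol, is lower than that for the acetyl member, 12.6 kcal/mol. The blind forecast of 5.0 kcal/mol for the gap by which the phenyl member would lie below the other, both barriers taken in electronic energy above the separated molecules at ωB97M-V/def2-TZVP//B3LYP-D3(BJ)/def2-SVP in the gas phase, came out 2.0 kcal/mol too large, which counts as a hit. With acetyl in place of phenyl on C2, the barrier in electronic energy above the separated molecules at ωB97M-V/def2-TZVP//B3LYP-D3(BJ)/def2-SVP in the gas phase of the acetyl member lies 3.0 kcal/mol above that of the phenyl member.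

What do the two transition states look like? The new bond at the atom bearing the group is C2-C8. In the computed structures, C2-C8 at the transition state of the acetyl member, 2.10 Å, is shorter than that bond at the transition state of the phenyl member, 2.14 Å. The other new bond is N9-C4, between the nitrogen end and the carbon that bears the cyano group. For both new bonds, the optimised structures show 2.10 Å for C2-C8 and 2.42 Å for N9-C4 at the transition state of the acetyl member, beside 2.14 Å for C2-C8 and 2.45 Å for N9-C4 at the transition state of the phenyl member.

How far has each bond come? Bond orders are Wiberg bond orders in the IAO basis, at B3LYP-D3(BJ)/def2-SVP. The two members are about the same in the N9-C4 distance, the share of its change in bond order that C2-C8 has made and the share of its change in bond order that N9-C4 has made, all at the transition state.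

Which bond of each member has gone further? C2-C8 is further along than N9-C4 at the transition state of the phenyl member, and at the transition state of the acetyl member, N9-C4 is less advanced than C2-C8.

Where on the path do the two saddle points sit? The transition state is early in both members.

Where does each step end? The reaction energy in electronic energy between the separate, relaxed molecules of the two sides at ωB97M-V/def2-TZVP//B3LYP-D3(BJ)/def2-SVP in the gas phase for the acetyl member, -49.1 kcal/mol, is higher than that for the phenyl member, -53.6 kcal/mol. Finally, the barrier in electronic energy above the separated molecules at B3LYP-D3(BJ)/def2-SVP in the gas phase for the acetyl member, 9.7 kcal/mol, is higher than that for the phenyl member, 6.9 kcal/mol.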